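How high is the barrier for `CS[C:6](=[S:2])[O:8][c:1]1cccc(-c2cccnc2)c1>>CS[C:6]([S:2][c:1]1cccc(-c2cccnc2)c1)=[O:8]`, and how much does that number change from one level of theory to another?

Start with the bonds: C1-S2 has to form and C1-O8 has to break. On the left of the drawing, the ring carbon C1 is bonded to O8, and O8 is bonded to C6. On the right, C1 is bonded to S2, and S2 is bonded to C6. C6 stays bonded to both O8 and S2 on each side, and it keeps its methylthio group. What changes at C6 is how its two bonds are drawn: O8-C6 rises to a double bond and C6-S2 drops to a single bond. The second ring on the aryl group is drawn alike on both sides. As drawn, from left to right, this step is a 1,3 shift of an aryl group from oxygen to sulfur in O-aryl thiono compounds.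

Your question therefore has two parts. How high is the saddle point between these two structures? And what becomes of that height when the energy is taken at another level, on the same structures? The saddle point and the minima on both sides were optimised at B3LYP-D3(BJ)/def2-SVP, the geometry's own level. Each other level here is a single point on those geometries. The setting, unless another is named: electronic energy, B3LYP-D3(BJ)/def2-SVP, the gas phase, with a barrier measured from the reactant at its lowest located minimum.

Take the shifts before the barriers themselves. Two of the other levels carry the same functional's name and differ in basis set, and we can go through them one basis set after another. From B3LYP-D3(BJ)/def2-SVP to ωB97X-D/6-311+G(d,p)//B3LYP-D3(BJ)/def2-SVP the barrier, counted from the reactant at its lowest located minimum, rises by 1.3 kcal/mol; both barriers are in electronic energy in the gas phase. Now the second basis set: from B3LYP-D3(BJ)/def2-SVP to ωB97X-D/def2-TZVP//B3LYP-D3(BJ)/def2-SVP the barrier, counted from the reactant at its lowest located minimum, rises by 1.6 kcal/mol; both barriers are in electronic energy in the gas phase.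

What, then, are the barriers themselves? The calculation starts from a 40.6 kcal/mol barrier above the reactant at its lowest located minimum, in electronic energy at B3LYP-D3(BJ)/def2-SVP in the gas phase. The first of the pair of single points gives a 41.9 kcal/mol barrier above the reactant at its lowest located minimum, in electronic energy at ωB97X-D/6-311+G(d,p)//B3LYP-D3(BJ)/def2-SVP in the gas phase. The second of the pair gives a 42.2 kcal/mol barrier above the reactant at its lowest located minimum, in electronic energy at ωB97X-D/def2-TZVP//B3LYP-D3(BJ)/def2-SVP in the gas phase. One further single point brings in a different functional, and with it the step has a 41.7 kcal/mol barrier above the reactant at its lowest located minimum, in electronic energy at ωB97M-V/def2-TZVP//B3LYP-D3(BJ)/def2-SVP in the gas phase.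

Now the other end of the path: where does the product stand against the reactant? The geometry's own level gives a reaction energy of -13.5 kcal/mol between the reactant and the product, each at its lowest located minimum, in electronic energy at B3LYP-D3(BJ)/def2-SVP in the gas phase. The first of the pair gives a reaction energy of -15.4 kcal/mol between the reactant and the product, each at its lowest located minimum, in electronic energy at ωB97X-D/6-311+G(d,p)//B3LYP-D3(BJ)/def2-SVP in the gas phase. The second of the pair gives a reaction energy of -15.8 kcal/mol between the reactant and the product, each at its lowest located minimum, in electronic energy at ωB97X-D/def2-TZVP//B3LYP-D3(BJ)/def2-SVP in the gas phase. The different functional gives a reaction energy of -15.1 kcal/mol between the reactant and the product, each at its lowest located minimum, in electronic energy at ωB97M-V/def2-TZVP//B3LYP-D3(BJ)/def2-SVP in the gas phase.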